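`[RhH2+:4]<-1<-2(<-[P:1](c3ccccc3)(c3ccccc3)CCC[P:5]1(c1ccccc1)c1ccccc1)(<-[OH]C)<-[CH:6](=[CH2:3]2)C[C@@]1(C=C2C(OCO2)=CC1=O)C[C@H](O)C(C)(C)O>>[RhH+:4]<-1([C@@H:6](C[C@@]2(C=C3C(OCO3)=CC2=O)C[C@@H](C(C)(C)O)O)[CH3:3])(<-[OH]C)<-[P:1](CCC[P:5]1(c1ccccc1)c1ccccc1)(c1ccccc1)c1ccccc1` Read it from the far end of the side chain. A carbon with two methyl groups and a hydroxyl group is bonded to a carbon with a second hydroxyl group, and a methylene group links that carbon to a quaternary ring carbon. That ring has six members, carries a ketone and two ring double bonds, and is fused to a five-membered ring with two oxygens and one methylene group. A second methylene group leads from the quaternary carbon to C6, and C6 and the terminal C3 form the alkene held side-on by Rh4. Rh4 also carries two hydrides, one of them H4. In the starting complex Rh4 holds bis(diphenylphosphino)propane and methanol. The change drawn is an insertion of an alkene into one rhodium-hydrogen bond of a cationic dihydride. C3-H4 forms while Rh4-H4 and Rh4-C3 turn into an agostic contact. The neural network potential OrbMol v2 supplied both energies and geometries. At the start the alkene is already lined up with the bond from Rh4 to H4. One arrangement of the ligands was computed. The whole bears one positive charge, and no counterion was included.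

A forecaster was given the kind of step, the drawing and a short note on the start, and no number. It took the cationic rhodium to be electron-poor, and it noted that the aligned alkene left little reorganisation to do, with the activated hydride needing only a short slide to the unsubstituted terminal carbon while the carbon bearing the long chain stayed on the metal as a secondary alkyl. It judged that the six-membered chelate with its fairly wide bite would tolerate the change in geometry, that methanol was a weak spectator that still helped the cation, and that the site opened by insertion might gain help from a beta-agostic contact or nearby chain oxygens. From this it expected a low barrier and an early-to-middle saddle point, with the metal-hydrogen bond stretched only in part and the new carbon-hydrogen bond still long. It also reasoned that a carbon-hydrogen bond and a metal-alkyl bond would replace a metal-hydride bond and the alkene pi bond. It set against that gain the lost hold of the alkene on an electrophilic metal and the crowding at the secondary alkyl, and it settled on a moderately downhill step.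

The calculation gave these distances. Rh4-H4 goes from 1.57 Å through 1.62 Å at the saddle point to 1.86 Å. On Rh4-H4 at the transition state the forecaster said 1.70 Å, which is 0.08 Å too long. At the transition state Rh4-C3 reads 2.25 Å; it is 2.28 Å in the reactant form and 2.33 Å in the product form. C3-H4 is 1.18 Å in the product form, and at the end H4 and C3 are held by Rh4 in an agostic contact, which the drawing leaves out. The saddle-point length of C3-H4 is left out, as the method fixes it less well. C6-C3 passes from 1.37 Å in the reactant form to 1.42 Å in the transition structure and to 1.50 Å in the product form. Rh4-C6 runs from 2.15 Å in the transition structure to 2.06 Å in the product form. Rh4-P1 is 2.34 Å at the transition state, against 2.40 Å in the reactant form and 2.24 Å in the product form, and Rh4-P5 moves from 2.28 Å in the reactant form to 2.32 Å at the transition state and to 2.36 Å in the product form.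

OrbMol v2 aims to copy ωB97M-V/def2-TZVPD; a small network trained at this level on like steps corrected the electronic energies. Zero-point energy is missing from the electronic energies, and a hydrogen moves in this step. Numbers mean gas-phase electronic energy, measured from the starting form. This step has a 3.5 kcal/mol barrier. The barrier belongs to one starting conformer. The guess for the barrier, 6.0 kcal/mol, was 2.5 kcal/mol too high. The end lies 1.8 kcal/mol below the start, which leaves 5.3 kcal/mol for the reverse step. The guess for the end minus the start, -9.0 kcal/mol, proved 7.2 kcal/mol too low.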